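`C[Si](C)(C)[N:4]=[N+:7]=[N-:3].C/[CH:5]=[CH:9]/C=O`

The bonds to be made are N4-C9 and N3-C5, while N4-N7 and C9-C5 each drop to a single bond, in the reaction `C[Si](C)(C)[N:4]=[N+:7]=[N-:3].C/[CH:5]=[CH:9]/C=O>>C[Si](C)(C)[N:4]1[N:7]=[N:3][C@@H:5](C)[C@@H:9]1C=O`. As drawn, from left to right, this step is a 1,3-dipolar cycloaddition of an azide to an alkene. No bond is drawn as broken outright. The azide `C[Si](C)(C)[N:4]=[N+:7]=[N-:3]` is trimethylsilyl azide: a chain of three nitrogen atoms, N4, N7 and N3, with a silicon atom carrying three methyl groups on N4. As drawn, a double bond joins N4 to N7 and another joins N7 to N3; N7 carries a formal positive charge and N3 a formal negative charge. N3 is the terminal atom of the chain and bears no substituent. The alkene `C/[CH:5]=[CH:9]/C=O` is an aldehyde whose carbon-carbon double bond lies between C5 and C9. C5 bears a methyl group and a hydrogen, and C9 bears the formyl group and a hydrogen; the methyl and formyl groups are drawn trans across the double bond. The silylated end of the azide chain, N4, is joined to the formyl-bearing carbon C9, and the bare end, N3, to the methyl-bearing carbon C5. At the saddle point the reacting atoms form a ring of five atoms, and the formyl group's C=O lies s-trans to the reacting C5-C9 double bond. The product `C[C@@H:5]1[N:3]=[N:7][N:4]([Si](C)(C)C)[C@H:9]1C=O` contains a new five-membered ring made up of N4, N7, N3, C5 and C9, and it is drawn with no formal charges. N4 now bears the silyl group, and C5 and C9 are now stereocentres, each drawn with a defined configuration. The link between N7 and N3 is drawn as a double bond in both the azide and the product. The geometries come from B3LYP-D3(BJ)/def2-SVP; the barriers, electronic energies in the gas phase, count from the separated molecules. This step's barrier reads 14.1 kcal/mol at B3LYP-D3(BJ)/def2-SVP and 19.8 kcal/mol at B3LYP-D3(BJ)/def2-TZVP, a move by +5.7 kcal/mol. Eight of ten of the 443 steps of its class computed alike show a move between +3.4 kcal/mol and +5.3 kcal/mol, with a median of +4.2 kcal/mol: this step lies over the upper end of that span. Add the class's median to a barrier at B3LYP-D3(BJ)/def2-SVP: in eight of ten or more of these steps the sum lay within 1.1 kcal/mol of the barrier at B3LYP-D3(BJ)/def2-TZVP; on a next step of the class allow for as much. For this step the sum did not come within the allowance: 18.3 kcal/mol, 1.5 kcal/mol from its barrier at B3LYP-D3(BJ)/def2-TZVP.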